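The chloro member: `CO[C:3]1=[C:4](Cl)[CH2:7][S:8](=O)(=O)[CH2:9]1>>CO[C:3]([C:4](Cl)=[CH2:7])=[CH2:9].O=[S:8]=O`

The fluoro member: `CO[C:3]1=[C:4](F)[CH2:7][S:8](=O)(=O)[CH2:9]1>>CO[C:3]([C:4](F)=[CH2:7])=[CH2:9].O=[S:8]=O`

The two reactions shown share their class: either one, taken from left to right as drawn, is a cheletropic loss of sulfur dioxide from a 3-sulfolene to a diene.

Both reactions start from the same ring frame and give sulfur dioxide as one of their two products. On the left of each stands one molecule, a five-membered ring holding a sulfur atom with two oxygens on it. Going round the ring from the sulfur, the atoms are S8, C7, C4, C3 and C9; C7 and C9 are methylene carbons, and a double bond joins C4 to C3, which carries a methoxy group. On the right of each stand two molecules: sulfur dioxide, built around S8, and an open-chain diene whose carbon chain runs C7, C4, C3, C9. Two bonds break, C7-S8 and C9-S8, and with them the ring is gone. C7-C4 rises to a double bond, C3-C9 rises to a double bond, and C4-C3 drops to a single bond. The one change between the members is the group on C4: chlorine in the chloro member, fluorine in the fluoro member. On each side the halogen sits on C4 itself, an atom whose bonds to C7 and C3 change, and on the left-hand side C4 and C7 stand between it and S8.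

The reaction energies compared are electronic ones, for the gas phase; which member has the lower, that is the more negative, reaction energy is said only for differences above 1.0 kcal/mol; structures are not part of the comparison: reactants and products are those optimised at B3LYP-D3(BJ)/def2-SVP for both levels; for both members the reaction energy is taken between the separate, relaxed molecules of the two sides, right-hand side less left-hand side.

The reaction energies at B3LYP-D3(BJ)/def2-SVP are 2.8 kcal/mol (the chloro member) and -0.6 kcal/mol (the fluoro member): the fluoro member is lower in reaction energy by 3.4 kcal/mol.

Taken at B3LYP-D3(BJ)/def2-TZVP, the reaction energy is 8.6 kcal/mol in the chloro member's case and 5.6 kcal/mol in the fluoro member's; the difference comes to 3.0 kcal/mol, and the lower value belongs to the fluoro member.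

Subtracting the chloro member's reaction energy from the fluoro member's gives the energy of a formal exchange: the fluoro member's reaction forwards, the chloro member's backwards.

As the level changes, the chloro member's reaction energy shifts by +5.8 kcal/mol, the fluoro member's by +6.2 kcal/mol; the difference between the two changes by 0.4 kcal/mol, from -3.4 kcal/mol to -3.0 kcal/mol.

In this class, where 397 pairs of 293 reactions are counted, a pair's difference changes by a median of 0.5 kcal/mol, against 4.3 kcal/mol for a reaction energy alone, both as sizes; in eight pairs out of ten the change is 1.1 kcal/mol or less; a lower member can be named at B3LYP-D3(BJ)/def2-SVP in 300 pairs: at B3LYP-D3(BJ)/def2-TZVP the same member is lower in 274, the other in none, and the call is too close in 26; this pair was itself counted.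

Looking ahead to the next pair of this class, the difference at B3LYP-D3(BJ)/def2-SVP serves as the estimate at B3LYP-D3(BJ)/def2-TZVP, to within 1.1 kcal/mol eight times out of ten; in 274 of the 300 ranked pairs the lower member stays the same; one reaction energy alone shifts by 4.3 kcal/mol in the median, at least double the 0.5 kcal/mol of a difference; agreement between the two settings is counted; the accuracy of either level is a separate matter.

The rule, applied to this pair, misses by 0.4 kcal/mol, within the 1.1 kcal/mol allowed; and the fluoro member keeps the lower reaction energy from B3LYP-D3(BJ)/def2-SVP to B3LYP-D3(BJ)/def2-TZVP.

How often such an estimate holds was counted on some computed cases of the class; for further cases it may hold less often.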